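Start with what the forecaster could see, and what it could not. It saw the two drawn structures, `Nc1c[nH]cn1` and `[CH-]=[NH+][CH-][N+]#CN`, the list of bonds that change, and the question asked. It saw no number of the calculation.

Look at the labelled reaction with me: `c1n[c:7]([NH2:1])[cH:3][nH:2]1>>[CH-]([N+]#[C:7][NH2:1])[NH+:2]=[CH-:3]`. The reactant is a ring of five atoms. C7 carries the amino nitrogen N1, and its ring neighbour C3 is bonded to N2, the ring nitrogen that bears a hydrogen. What happens as drawn? C7-C3 breaks, and the ring becomes an open chain. In that chain you can count four formal charges, two negative on carbon and two positive on nitrogen. Does any new bond appear as drawn? None does.

How did the forecaster reason from this? The forecaster reasoned that the cleavage would cost the ring its cyclic delocalization while nothing formed to pay for it. It reasoned that the open chain with its separated charges would lie high above the closed ring. The forecaster thought that the amino group on C7 and the charged N2 next to C3 could soften this only in part. From there it expected a barrier of the size of a carbon-carbon bond dissociation. The forecaster argued that so costly a step should have a transition state that looks like the product. It expected C7-C3 to be stretched well past an ordinary single bond, with the ring already opened.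

Now the calculation. What does the geometry look like? The calculation gives C7-C3 measuring 1.39 Å at the reactant end of the path, and then C7-C3 measuring 2.42 Å at the transition state. How far has the bond gone electronically? A word on definitions: the charges are IAO charges and the bond orders are of Wiberg's kind, in the IAO basis, at B3LYP-D3(BJ)/def2-SVP. By that measure C7-C3 has covered 80% of the way to its product bond order at the transition state. The saddle point shows C7-C3 with a bond order of 0.38, beside C3-N2 with a bond order of 1.45 and N1-C7 with a bond order of 1.41. As for the course of the opening, the path runs in one stage.

How high is the climb? You need the convention before any energy: barriers are counted from the minimum at the reactant end of the path; unless something else is named they are given in electronic energy, in the gas phase, at ωB97M-V/def2-TZVP//B3LYP-D3(BJ)/def2-SVP. The calculation gives a barrier of 100.0 kcal/mol in electronic energy above the minimum at the reactant end of the path at ωB97M-V/def2-TZVP//B3LYP-D3(BJ)/def2-SVP in the gas phase. For the step as a whole it gives a reaction energy of 96.3 kcal/mol in electronic energy between the minima at the two ends of the path at ωB97M-V/def2-TZVP//B3LYP-D3(BJ)/def2-SVP in the gas phase.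

Now take the guesses one at a time. On the height: the blind forecast of 88.0 kcal/mol for the barrier in electronic energy above the minimum at the reactant end of the path at ωB97M-V/def2-TZVP//B3LYP-D3(BJ)/def2-SVP in the gas phase came out 12.0 kcal/mol too low. On the breaking bond: the blind forecast of 2.25 Å for C7-C3 at the transition state came out 0.17 Å too short. On the place of the saddle point along the path: the blind forecast that the transition state would be late holds: the transition state is late.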